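Student: For `Br[C:6]([CH:8]=[CH2:3])=[CH2:4].C/[N:2]=[CH:7]/c1cccc(C#N)c1>>C[N:2]1[CH2:4][C:6](Br)=[CH:8][CH2:3][C@@H:7]1c1cccc(C#N)c1`, how high is the barrier, and what does the transition state look like?

Tutor: The forecaster reasoned that the methyl on N2 and the aryl ring on C7 would leave the carbon-nitrogen double bond neutral and unactivated. It reasoned that a cyano group sitting meta would withdraw mainly inductively.

The step drawn here, read from left to right, is a hetero-Diels-Alder reaction of a diene with a heterodienophile. Partner A is `[CH2:3]=[CH:8][C:6](=[CH2:4])Br`, which bears C3, C4, C6 and C8, and partner B is `C/[N:2]=[CH:7]/c1cccc(C#N)c1`, which bears N2 and C7. Let us read the drawing before going on. C3 and C4 are the two methylene ends of the diene, C8 carries one hydrogen, and C6 carries the bromine. C7 carries the aryl ring, and N2 carries the methyl. Two new bonds form, C3-C7 and C4-N2, and the ring of the product closes through N2, C4, C6, C8, C3 and C7. C8-C6 rises to a double bond, while C3-C8, C6-C4 and C7-N2 each drop to a single bond.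

Back to the forecaster, who still has only these structures to go on. The forecaster expected the bromine on C6 to leave partner A not much more nucleophilic than the parent diene. It assumed that partner A would have to adopt the s-cis conformation at some cost in entropy. The forecaster concluded that the loss of translational and rotational entropy would add to the electronic barrier, and it guessed a figure for the free-energy barrier.

The forecaster then turned to the two forming bonds. It reasoned that C7 should be the electrophilic end of partner B. It reasoned, probably mistakenly, that C3 should be the more nucleophilic end of partner A because it stood remote from bromine; in the usual picture, π donation from bromine makes C4 that end. It expected C3-C7 to be the more advanced forming bond and the shorter one at the saddle point. It thought that the lone pair on N2 and the methyl group would repel C4, so that C4-N2 would close later. The forecaster pictured both forming bonds beyond their final lengths and expected a central transition state.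

Now for the calculation. Unless something else is named, barriers are counted from the separated molecules and given in free energy (low modes after Grimme, 1 atm), in the gas phase, at B3LYP-D3(BJ)/def2-SVP. This step's numbers are for its endo transition state, which lies above the exo one. The frontier orbitals of the two partners come first. The gap from the HOMO of partner A to the LUMO of partner B, 4.7 eV, is smaller than the gap from the HOMO of partner B to the LUMO of partner A, 5.9 eV.

Next comes the height of the climb, your own question. The calculation gives a barrier that comes to 34.3 kcal/mol in free energy (low modes after Grimme, 1 atm) above the separated molecules at B3LYP-D3(BJ)/def2-SVP in the gas phase. The blind forecast of 33.0 kcal/mol for the barrier in free energy (low modes after Grimme, 1 atm) above the separated molecules at B3LYP-D3(BJ)/def2-SVP in the gas phase lies 1.3 kcal/mol under the calculated value and counts as a hit.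

The saddle point itself has a single imaginary frequency of 489i cm-1. Take the carbon-carbon bond there: the optimised structure has C3-C7 measuring 2.50 Å at the transition state. The forecast of 2.18 Å for C3-C7 is 0.32 Å shorter than the calculated value. The carbon-nitrogen bond comes next, with C4-N2 measuring 1.87 Å. The forecast of 2.50 Å for C4-N2 is 0.63 Å longer than the calculated value. The path ends with C3-C7 measuring 1.54 Å at the product end of the path and C4-N2 measuring 1.46 Å.

How far have the bonds come by the saddle point? The charges are IAO charges and the bond orders are of Wiberg's kind, in the IAO basis. The computed structure has C3-C7 with a bond order of 0.23 at the transition state and C4-N2 with a bond order of 0.55. The diene framework has C8-C6 with a bond order of 1.36, C3-C8 with a bond order of 1.55 and C6-C4 with a bond order of 1.35. The imine bond stands as C7-N2 with a bond order of 1.49. Partner A has taken up 0.04 e of charge at the transition state, and partner B has given up 0.04 e of charge at the transition state. C3-C7 has covered 24% of the way to its product bond order at the transition state, and C4-N2 has covered 54% of the way to its product bond order. The blind forecast that C3-C7 would be the shorter and more advanced forming bond does not hold. The two forming bonds have made 39% of their change in bond order on average. The blind forecast that the transition state would be central does not hold: the saddle point is early. On the same geometries the more reliable ωB97M-V/def2-TZVP puts this step's barrier 7.0 kcal/mol higher than B3LYP-D3(BJ)/def2-SVP does.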